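`CC(C)[N+:6]([B-:8](F)(F)[CH2:2][CH:4]=[CH2:5])=[CH2:3]>>CC(C)[N:6]([B:8](F)F)[CH2:3][CH2:5][CH:4]=[CH2:2]`

`CC(C)(C)[N+:6]([B-:8](F)(F)[CH2:2][CH:4]=[CH2:5])=[CH2:3]>>CC(C)(C)[N:6]([B:8](F)F)[CH2:3][CH2:5][CH:4]=[CH2:2]`

The two reactions shown share their class: either one, taken from left to right as drawn, is a transfer of the allyl group from boron to the imine carbon within the adduct of an allylborane with an imine, over a ring of six, giving an aminoborane.

The single change between the two reactions is the group on N6: an isopropyl group in the isopropyl member, a tert-butyl group in the tert-butyl member. On the left-hand side of each member stands the adduct, with a formal positive charge on N6 and a formal negative charge on B8. There N6 is bonded to B8 and joined by a double bond to the methylene end C3. B8 bears two fluorine atoms and the allyl group, attached through C2, and the double bond of that allyl group lies between C4 and C5. On the right-hand side of each member stands the aminoborane, which carries no formal charges. In both members, the C5-C3 bond forms and the C2-B8 bond is lost. C5-C4 drops to a single bond, N6-C3 drops to a single bond, and C4-C2 rises to a double bond. The chain on N6 now runs through C3, C5 and C4 to the methylene end C2. On each side, the changed group sits directly on N6, an atom whose bond to C3 changes, and one bond away from both C3 and B8.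

Both reaction energies are defined alike: the difference between the reactant and the product, each at its lowest located minimum, with the left-hand side subtracted; the four reaction energies are electronic energies, computed for the gas phase; at neither level is a structure relaxed again: reactants and products stand as optimised at B3LYP-D3(BJ)/def2-SVP; lower means further towards the negative; at 1.0 kcal/mol or less apart, two reaction energies are too close to call.

The isopropyl member's reaction energy at M06-2X/def2-TZVP amounts to -25.3 kcal/mol, the tert-butyl member's to -22.4 kcal/mol; the difference comes to 2.9 kcal/mol, and the lower value belongs to the isopropyl member.

The isopropyl member has a reaction energy of -25.1 kcal/mol at ωB97M-V/def2-TZVP, the tert-butyl member one of -22.4 kcal/mol: a difference of 2.7 kcal/mol, and the isopropyl member lies lower.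

On paper, the tert-butyl member's reaction forwards and the isopropyl member's backwards add up to an exchange, whose energy is the tert-butyl member's reaction energy less the isopropyl member's.

As the level changes, the isopropyl member's reaction energy shifts by +0.2 kcal/mol, the tert-butyl member's by 0.0 kcal/mol; the difference was +2.9 kcal/mol and becomes +2.7 kcal/mol: a change of 0.2 kcal/mol.

In this class, where 182 pairs of 134 reactions are counted, one reaction energy shifts by 0.3 kcal/mol and a pair's difference by 0.2 kcal/mol (median sizes); in eight pairs out of ten the difference changes by 0.3 kcal/mol at most; 128 pairs can be ranked at M06-2X/def2-TZVP, and at ωB97M-V/def2-TZVP the ranking is unchanged in 113, reversed in none and lost, as too close, in 15; this pair is one of the pairs counted for the class.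

In the case of one more pair from this class, take the difference as it stands at M06-2X/def2-TZVP and use that value at ωB97M-V/def2-TZVP: eight pairs out of ten stay within 0.3 kcal/mol; of the 128 ranked pairs the ranking survives in 113; single reaction energies are shifted more, but less than twice as much: 0.3 kcal/mol against 0.2 kcal/mol in the median; whether either level is right in itself, these counts do not say.

For this pair the rule is off by 0.2 kcal/mol, a miss within the 0.3 kcal/mol that covers eight pairs in ten; the ranking is the same both times: the isopropyl member lies lower at M06-2X/def2-TZVP and at ωB97M-V/def2-TZVP.

How often such an estimate holds was counted on some computed cases of the class; for further cases it may hold less often.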